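Groups at the reacting atoms, as drawn in `COC(=O)[C@:8]12C[C@H](c3ccoc3)[C@H:7]([CH:1]=[CH:6]1)[O:2][C:9]2=O>>COC(=O)[C:8]1=[CH:6][CH:1]=[CH:7][C@@H](c2ccoc2)C1.O=[C:9]=[O:2]`: C8 is a quaternary bridgehead bearing the methyl ester group, with its other three bonds going to C6, C9 and a ring methylene; C7 is the opposite bridgehead, bearing one hydrogen and bonded to C1, O2 and the ring carbon that carries the furan ring. The step drawn here, read from left to right, is a retro-Diels-Alder loss of carbon dioxide from the bicyclic adduct of a 2-pyrone and an alkene.

The reactant is a single bicyclic molecule, with three bridges of two atoms each spanning C8 and C7. One bridge is the alkene, C6 and C1, with one hydrogen on each carbon. One is the lactone, C9 and O2, where C9 also bears the carbonyl oxygen. The third is saturated: the methylene on C8 and, on C7, the carbon bearing the furan ring, which is joined through the position beta to the furan oxygen.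

Two bonds break: C8-C9 and C7-O2. Both belong to the lactone bridge, so C9 and O2 end up with the carbonyl oxygen in carbon dioxide, where O2-C9 rises to a double bond. C8-C6 rises to a double bond, C1-C7 rises to a double bond, and C6-C1 drops to a single bond. The new ring system is a six-membered all-carbon ring holding a conjugated diene: C8 now bears the ester group on a doubly bonded ring carbon, and C7, with its one hydrogen, is the other end of the diene. C8 and C7 are stereocentres as drawn in the reactant, and neither is one in the diene ring.

The two barriers are taken from the reactant at its lowest located minimum; one level serves throughout, B3LYP-D3(BJ)/def2-SVP, for geometries and harmonic frequencies too; free energies are for an ideal gas at 1 atm, 298.15 K; in this class one molecule passes through the saddle point. A Gibbs free energy of activation adds to the electronic barrier the changes in zero-point energy, thermal enthalpy and, times minus the temperature, entropy. This step's barrier is 29.2 kcal/mol in electronic energy and 26.2 kcal/mol in free energy: a correction of -3.0 kcal/mol. The entropy term alone comes to -1.0 kcal/mol: a single molecule keeps its translation and nearly all its rotation on the way to the saddle point. Four in five of 244 counted steps of the class show a correction from -3.5 kcal/mol to -2.6 kcal/mol, median -3.0 kcal/mol; this step's correction lies inside that range. For a further step of the class: its electronic barrier less 3.0 kcal/mol, margin 0.5 kcal/mol: enough in at least four of five counted steps. On this step the rule predicts 26.2 kcal/mol, the calculation finds 26.2 kcal/mol, 0.0 kcal/mol away, inside the margin. This step's electronic barrier is better taken from ωB97M-V/def2-TZVP, which on the same geometries gives 36.2 kcal/mol.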